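A: Start at boron in `CC(=O)OC[C:5](=[CH2:7])[CH2:9][B-:8](F)(F)[N+:2](C)=[CH2:3]`. B8 carries two fluorines, the methylene C9 and the nitrogen N2; as drawn, it has the formal minus charge and N2 the formal plus charge.
B: What sits on N2 and on C9?
A: N2 holds a methyl group and a double bond to the methylene C3. C9 is joined to C5, and C5 has a double bond to the methylene end C7 and also bears an acetoxymethyl group.
B: So C3 and C7 are two methylene ends in one molecule. What does the drawn step do with them?
A: Here is the whole change: `CC(=O)OC[C:5](=[CH2:7])[CH2:9][B-:8](F)(F)[N+:2](C)=[CH2:3]>>CC(=O)OC[C:5]([CH2:7][CH2:3][N:2](C)[B:8](F)F)=[CH2:9]`. The step drawn here, read from left to right, is a transfer of the allyl group from boron to the imine carbon within the adduct of an allylborane with an imine, over a ring of six, giving an aminoborane.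
B: Which bonds does that touch?
A: C7-C3 forms and C9-B8 breaks. C5-C9 rises to a double bond, C7-C5 drops to a single bond, and N2-C3 drops to a single bond.
B: Walk me round the ring.
A: B8, N2, C3, C7, C5, C9, and back to B8: six atoms. In the calculation they form a boat at the transition state.
B: And the right-hand side of the drawing?
A: `[CH2:9]=[C:5]([CH2:7][CH2:3][N:2](C)[B:8](F)F)COC(C)=O` has B8 with two fluorines and N2, and N2 with its methyl group and C3. C3 is joined to C7, C7 to C5, and C5 has its double bond to the methylene end C9.
B: Does the acetoxymethyl group change?
A: Its bonds are drawn alike on both sides, and it stays on C5.
B: On what footing do we read the path?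
A: The level is B3LYP-D3(BJ)/def2-SVP in the gas phase, the energies are given in electronic energy and a barrier is counted from the minimum at the reactant end of the path, unless something else is named. Bond orders are Wiberg bond orders in the IAO basis and charges are IAO charges.
B: Where does the transition state lie?
A: The transition state is reached at 45% of the stretch of the path in which the bonds change. The atoms to watch are C7, C3, C9 and B8. 45% into the stretch of the path in which the bonds change, the electronic energy at B3LYP-D3(BJ)/def2-SVP in the gas phase stands at 12.9 kcal/mol above the minimum at the reactant end of the path; C7-C3 is 2.08 Å long (bond order 0.48), C9-B8 is 1.90 Å long (0.53).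
B: How far have those two bonds changed at the transition state?
A: The two forming and breaking bonds have made 43% of their change in bond order at the transition state, on average: by that measure (under 40% early, over 60% late) it is central; where it lies on the way, in per cent of the stretch, is another measure.
B: How high is the barrier?
A: The calculation gives a barrier of 12.9 kcal/mol at B3LYP-D3(BJ)/def2-SVP in the gas phase, in electronic energy, above the minimum at the reactant end of the path, and beside it stands a barrier of 17.0 kcal/mol at ωB97M-V/def2-TZVP//B3LYP-D3(BJ)/def2-SVP in the gas phase, in electronic energy, above the minimum at the reactant end of the path.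
B: What do C7-C3 and C9-B8 look like past the transition state?
A: 98% into the stretch of the path in which the bonds change, the electronic energy at B3LYP-D3(BJ)/def2-SVP in the gas phase stands at 11.4 kcal/mol below the minimum at the reactant end of the path; C7-C3 is 1.59 Å long (bond order 0.95), C9-B8 is 2.59 Å long (0.06). From the point at 98% of that stretch the energy has 12.3 kcal/mol yet to fall to the minimum at the product end of the path. The step as a whole has a reaction energy of -23.7 kcal/mol at B3LYP-D3(BJ)/def2-SVP in the gas phase, in electronic energy, between the minima at the two ends of the path.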